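What sits on and next to the reacting atoms in `CC[S:6]([CH2:9][CH3:4])=[N:7]S(=O)(=O)c1ccoc1>>[CH2:4]=[CH2:9].CC[S:6][NH:7]S(=O)(=O)c1ccoc1`?

As drawn, from left to right, this step is a syn elimination of a sulfilimine over five centres, the nitrogen taking the beta hydrogen, giving an alkene and a sulfenamide.

In the sulfilimine, S6 carries two ethyl groups and a double bond to N7. One of those ethyl groups is the reacting one: C9 is its methylene carbon, bonded to S6, and C4 is its methyl carbon, which holds H4 and two further hydrogens. N7 carries a sulfonyl group, whose sulfur bears two oxygens and is joined to a furan ring at a ring carbon that has no bond to the ring oxygen. That furan ring has five members, four carbons and one oxygen.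

Which molecules stand on the product side? One is ethene, built from C4 and C9, each with two hydrogens. The other is the sulfenamide, in which S6 carries the remaining ethyl group and a single bond to N7, and N7 carries the former H4 and the sulfonyl group.

Which bonds differ between the two sides? H4-N7 is the new bond. H4-C4 and C9-S6 are gone: H4 passes from C4 to N7, and C9 leaves S6. C4-C9 rises to a double bond.

One set of geometries, optimised at B3LYP-D3(BJ)/def2-SVP, serves both levels; all energies are electronic energies in the gas phase; reaction energies are differences between the separate, relaxed molecules of the two sides.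

This step's reaction energy is 1.3 kcal/mol at B3LYP-D3(BJ)/def2-SVP and 6.0 kcal/mol at B3LYP-D3(BJ)/def2-TZVP; that is a shift of +4.7 kcal/mol.

Within the class, over 95 counted steps, the shift has its median at +3.6 kcal/mol; +2.5 kcal/mol to +4.8 kcal/mol holds eight of ten; this step is among those counted and lies inside that span.

As to a further step of the class, add 3.6 kcal/mol to its reaction energy at B3LYP-D3(BJ)/def2-SVP to estimate the one at B3LYP-D3(BJ)/def2-TZVP, give or take 1.2 kcal/mol, as far as that span reaches from the median; that margin is on the change of level alone.

Worked on this step, 1.3 kcal/mol plus 3.6 kcal/mol makes 4.9 kcal/mol; at B3LYP-D3(BJ)/def2-TZVP the calculation gives 6.0 kcal/mol, 1.1 kcal/mol away, inside the margin; taken over unchanged, the value at B3LYP-D3(BJ)/def2-SVP would lie 4.7 kcal/mol from the one at B3LYP-D3(BJ)/def2-TZVP.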